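What happens to the barrier of a boron-to-carbon hydrogen shift when the 4-methoxyphenyl group on nitrogen in `[BH3-][N+](=C)c1ccc(OC)cc1` is replaced by the isobutyl group of `[BH3-][N+](=C)CC(C)C`? Both molecules carry a boron atom and a methylene carbon on one nitrogen, with a formal positive charge on nitrogen and a formal negative charge on boron. With labels, the 4-methoxyphenyl member reads `COc1ccc([N+:7]([BH3-:5])=[CH2:6])cc1>>COc1ccc([N:7]([BH2:5])[CH3:6])cc1`, and the isobutyl member reads `CC(C)C[N+:7]([BH3-:5])=[CH2:6]>>CC(C)C[N:7]([BH2:5])[CH3:6]`. H5 leaves B5 and ends up on C6: the H5-C6 bond forms, B5-H5 breaks, and C6-N7 drops to a single bond. B5 and N7 stay bonded from one end to the other.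

The varied group stands on N7. That atom is neither end of the new bond nor of the bond that breaks; it sits next to C6 and B5, the two atoms between which H5 travels. Both groups reach N7 through a carbon atom, and the rest of the two molecules is alike. Two questions stand open. How high is the barrier in each member? And which of the reacting bonds at the transition state differs between the members?

For the energies, energies are given in electronic energy at ωB97M-V/def2-TZVP//B3LYP-D3(BJ)/def2-SVP in the gas phase and a barrier is counted from the reactant at its lowest located minimum, unless something else is named. In the calculation, from the 4-methoxyphenyl member to the isobutyl member the barrier in electronic energy above the reactant at its lowest located minimum at ωB97M-V/def2-TZVP//B3LYP-D3(BJ)/def2-SVP in the gas phase goes up by 1.4 kcal/mol, from 27.5 kcal/mol to 28.9 kcal/mol.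

A look at the two transition states comes next, and for these the charges are IAO charges and the bond orders are of Wiberg's kind, in the IAO basis, at B3LYP-D3(BJ)/def2-SVP. The transition state is early in both members. C6 stands next to the varied group and receives H5, and the new bond H5-C6 is the one to measure at each saddle point. How long is it in each member? H5-C6 at the transition state of the 4-methoxyphenyl member, 1.98 Å, is shorter than that bond at the transition state of the isobutyl member, 2.07 Å. The other neighbour of N7 on the path is B5, where H5 departs. What of B5-H5, and of the charges on B5, H5 and C6? The two members are about the same in the B5-H5 distance, the charge on B5, the charge on H5 and the charge on C6, all at the transition state.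

Past the saddle point, H5 settles on C6, which becomes a methyl group on N7, and B5 remains on N7, in `[BH2:5][N:7]([CH3:6])c1ccc(OC)cc1` and `[BH2:5][N:7]([CH3:6])CC(C)C`. For the whole step, the reaction energy in electronic energy between the reactant and the product, each at its lowest located minimum at ωB97M-V/def2-TZVP//B3LYP-D3(BJ)/def2-SVP in the gas phase for the 4-methoxyphenyl member, -31.0 kcal/mol, is lower than that for the isobutyl member, -29.4 kcal/mol. Placed beside the first pair of barriers, the barrier in electronic energy above the reactant at its lowest located minimum at B3LYP-D3(BJ)/def2-SVP in the gas phase for the isobutyl member, 30.2 kcal/mol, is higher than that for the 4-methoxyphenyl member, 28.0 kcal/mol. And the H5-C6 distance at the transition state, does it go along with the barrier here? In this pair the lower barrier in electronic energy above the reactant at its lowest located minimum at ωB97M-V/def2-TZVP//B3LYP-D3(BJ)/def2-SVP in the gas phase goes with the shorter H5-C6 distance at the transition state.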